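`[CH:6]#[N+:7][NH-:5].C/[CH:1]=[CH:2]\OC(F)(F)F`

The ring in which the bonds change has five atoms: C6, N7 and N5 from one reactant, C1 and C2 from the other. The reaction as drawn is `[CH:6]#[N+:7][NH-:5].C/[CH:1]=[CH:2]\OC(F)(F)F>>C[C@@H:1]1[CH:6]=[N:7][NH:5][C@@H:2]1OC(F)(F)F`. As drawn, from left to right, this step is a 1,3-dipolar cycloaddition of a nitrile imine to an alkene.

In the nitrile imine `[CH:6]#[N+:7][NH-:5]`, C6 is a carbon with one hydrogen, drawn with a triple bond to N7. N7 carries the formal positive charge, and N5, at the other end, carries the formal negative charge and one hydrogen. The alkene `C/[CH:1]=[CH:2]\OC(F)(F)F` has two different ends: C1 bears a methyl group, C2 bears the trifluoromethoxy group, and each of the two carbons keeps one hydrogen. The product `C[C@@H]1C=NN[C@@H]1OC(F)(F)F` holds a five-membered ring with two nitrogens next to each other.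

Reading across the arrow, two bonds form: C6-C1 joins the carbon end of the nitrile imine to the carbon with the methyl group, and N5-C2 joins its nitrogen end to the carbon with the trifluoromethoxy group. C1-C2 drops to a single bond. C6-N7 is drawn triple on the left and double on the right. The two formal charges are gone from the product as drawn, and C1 and C2 are both stereocentres there.

A synthetic chemist wants three things from a result like this: where the top of the climb lies, how high it is, and how far the bonds have come there. For what comes next, unless the sentence names something else, read every energy as electronic energy at B3LYP-D3(BJ)/def2-SVP in the gas phase and every barrier as measured from the complex of the two partners. Charges are IAO charges and bond orders are Wiberg bond orders in the IAO basis. The atoms to watch are C6 and C1 on one side of the ring, N5 and C2 on the other.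

Where does the transition state lie on the path? 28% of the stretch of the path in which the bonds change lies before the transition state. At that point, look at C6-C1 and N5-C2. 28% into the stretch of the path in which the bonds change, the electronic energy at B3LYP-D3(BJ)/def2-SVP in the gas phase stands at 11.1 kcal/mol above the complex of the two partners; C6-C1 is 2.25 Å long (bond order 0.28), N5-C2 is 2.48 Å long (0.21).

How high is that climb? In the calculation, the climb comes out as an 11.1 kcal/mol barrier at B3LYP-D3(BJ)/def2-SVP in the gas phase, in electronic energy, above the complex of the two partners. Beside it stands a 13.4 kcal/mol barrier at ωB97M-V/def2-TZVP//B3LYP-D3(BJ)/def2-SVP in the gas phase, in electronic energy, above the complex of the two partners.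

How far have the bond changes come at the transition state? Judged by how far the bond changes have come at the transition state, 24% on average (under 40% early, over 60% late), the transition state is early; the per cent of the stretch says where it lies on the way, which is another measure. The path runs in one stage.

Now return to C6-C1 and N5-C2, the two new bonds. 99% into the stretch of the path in which the bonds change, the electronic energy at B3LYP-D3(BJ)/def2-SVP in the gas phase stands at 48.1 kcal/mol below the complex of the two partners; C6-C1 is 1.53 Å long (bond order 0.99), N5-C2 is 1.62 Å long (0.93). At 99% of that stretch the path is not yet at its end: the energy there lies 12.8 kcal/mol above the minimum at the product end of the path. For the step as drawn, the calculation gives a reaction energy of -60.9 kcal/mol at B3LYP-D3(BJ)/def2-SVP in the gas phase, in electronic energy, between the minima at the two ends of the path.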